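`C[C@H:9]1[CH:1]=[C:3](C2CCC2)[CH2:4][S:8]1(=O)=O>>C/[CH:9]=[CH:1]/[C:3](C1CCC1)=[CH2:4].O=[S:8]=O`

`C[C@H:9]1[CH:1]=[C:3](c2cccc(C#N)c2)[CH2:4][S:8]1(=O)=O>>C/[CH:9]=[CH:1]/[C:3](c1cccc(C#N)c1)=[CH2:4].O=[S:8]=O`

The pair shown is made of two reactions of a single class: each time, from left to right as drawn, a cheletropic loss of sulfur dioxide from a 3-sulfolene to a diene.

The cyclobutyl member and the 3-cyanophenyl member share one reacting frame, and its labels carry over from one to the other. On the left-hand side of each stands a single molecule built on a five-membered ring of one sulfur and four carbons. The ring runs S8, C9, C1, C3, C4 and back to S8; S8 bears two oxygens, C9 bears a methyl group and is a stereocentre, and C1 and C3 are joined by the ring's double bond. On the right-hand side of each stand two molecules: an open-chain diene and sulfur dioxide, which holds S8. The bonds C9-S8 and C4-S8 are gone, and the ring with them. No new bond joins atoms that were apart on the left-hand side. C9-C1 rises to a double bond, drawn trans, and C3-C4 rises to a double bond, while C1-C3 drops to a single bond. C9 is no longer a stereocentre.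

The one group that is changed stands on C3: a cyclobutyl ring in the cyclobutyl member, a 3-cyanophenyl ring in the 3-cyanophenyl member. C3 is itself an atom whose bonds change, and the group stands on it on both sides: on the left-hand side C3 is a ring carbon of the double bond, on the right-hand side the inner diene carbon between C1 and C4. The cyano group of the 3-cyanophenyl member stands meta to the benzene carbon attached to C3.

Lower means further towards the negative; at 1.0 kcal/mol or less apart, two reaction energies are too close to call; one definition serves both members: right-hand side less left-hand side, taken between the separate, relaxed molecules of the two sides; only the kind of energy changes; level and medium stay B3LYP-D3(BJ)/def2-SVP and the gas phase; the four numbers rest on the structures optimised at B3LYP-D3(BJ)/def2-SVP, on which the harmonic frequencies are computed at the same level; free energy is meant at 298.15 K, with each molecule as an ideal gas at 1 atm; two product molecules have more free motion than the one reactant had, and only the free energy counts that gain of entropy.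

The cyclobutyl member has a reaction energy of 10.0 kcal/mol in electronic energy, the 3-cyanophenyl member one of 9.2 kcal/mol: too close to call, the difference being 0.8 kcal/mol.

Taken in free energy, the reaction energy is -6.4 kcal/mol in the cyclobutyl member's case and -7.5 kcal/mol in the 3-cyanophenyl member's; the two differ by 1.1 kcal/mol, with the 3-cyanophenyl member the lower.

Run the 3-cyanophenyl member's reaction forwards and the cyclobutyl member's backwards, on paper: the energy of that exchange is the 3-cyanophenyl member's reaction energy less the cyclobutyl member's.

Between electronic energy and free energy the shifts in reaction energy are -16.4 kcal/mol for the cyclobutyl member, -16.7 kcal/mol for the 3-cyanophenyl member; the difference reads -0.8 kcal/mol in electronic energy and -1.1 kcal/mol in free energy and so changes by 0.3 kcal/mol.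

Within the class (365 counted pairs from 285 reactions), by size, reaction energies shift by 16.4 kcal/mol in the median and differences change by 0.4 kcal/mol; eight in ten differences change by no more than 0.8 kcal/mol; ranking is possible in electronic energy for 269 pairs: in free energy the ranking comes out the same in 248, opposite in none, too close to call in 21; this pair is one of the pairs counted for the class.

For a pair of the class that was not counted, take the difference as it stands in electronic energy and use that value in free energy: eight pairs out of ten stay within 0.8 kcal/mol; the ranking is kept in 248 of 269 ranked pairs; one reaction energy alone shifts by 16.4 kcal/mol in the median, at least double the 0.4 kcal/mol of a difference; the accuracy of the harmonic treatment is not what these counts test.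

For this pair the rule is off by 0.3 kcal/mol, a miss within the 0.8 kcal/mol that covers eight pairs in ten; no ranking can be given in electronic energy; in free energy the 3-cyanophenyl member is the lower.

How often such an estimate holds was counted on some computed cases of the class; for further cases it may hold less often.

With the geometries unchanged, a better level, ωB97M-V/def2-TZVP, gives electronic reaction energies of +18.8 kcal/mol for the cyclobutyl member and +17.2 kcal/mol for the 3-cyanophenyl member. In free energy that makes +2.4 kcal/mol for the cyclobutyl member, which is uphill, not downhill.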